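`COc1ccc(/[CH:9]=[CH:2]/[CH2:7][B:3](Cl)Cl)cc1>>COc1ccc([C@@H:9]([CH:2]=[CH2:7])[B:3](Cl)Cl)cc1`

`N#CC/[CH:9]=[CH:2]/[CH2:7][B:3](Cl)Cl>>N#CC[C@H:9]([CH:2]=[CH2:7])[B:3](Cl)Cl`

Read from left to right, both reactions drawn here are of one class: each is a 1,3-borotropic shift of an allylboron compound.

What stays the same in both reactions is the reacting chain. Each reactant is an allylboron compound: B3 carries two chlorine atoms and is bonded to the methylene carbon C7, C7 is bonded to C2, and C2 is joined to C9 by a double bond. In both reactions the new bond B3-C9 forms and the bond B3-C7 breaks; C7-C2 rises to a double bond, and C2-C9 drops to a single bond. The two chlorine atoms stay on B3 throughout.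

The one group that is changed stands directly on C9, an atom that gains a bond in this shift. In the 4-methoxyphenyl member, C9 bears a benzene ring with a methoxy group at the position para to C9. In the cyanomethyl member, C9 bears a methylene carbon that carries a cyano group. Neither the benzene ring nor the cyano group holds an atom of the bonds that form or break as drawn.

Each product is again an allylboron compound, with B3 now on C9. C9 is a stereocentre in each product, bonded to hydrogen, B3, C2 and the changed group. C2 and C7 form a vinyl group, with C7 as its methylene end.

The geometries come from B3LYP-D3(BJ)/def2-SVP for both kinds of energy, the harmonic frequencies from the same level; the level and the medium stay the same throughout: B3LYP-D3(BJ)/def2-SVP, in the gas phase; the two barriers have the same kind of zero: the reactant at its lowest located minimum; two barriers that lie 1.0 kcal/mol or less apart count as too close to call; a zero-point-corrected energy holds the electronic energy and the zero-point energy of the harmonic vibrations.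

In electronic energy the calculation gives 26.3 kcal/mol for the 4-methoxyphenyl member and 24.7 kcal/mol for the cyanomethyl member: the two lie 1.6 kcal/mol apart, and the cyanomethyl member has the lower barrier.

The barriers in the zero-point-corrected energy are 25.8 kcal/mol for the 4-methoxyphenyl member and 24.7 kcal/mol for the cyanomethyl member; between the two lies a gap of 1.1 kcal/mol, the cyanomethyl member being the lower.

Going from electronic energy to the zero-point-corrected energy, the barrier of the 4-methoxyphenyl member moves by -0.5 kcal/mol, that of the cyanomethyl member by 0.0 kcal/mol; the cyanomethyl member's barrier less the 4-methoxyphenyl member's makes a gap of -1.6 kcal/mol before the change and of -1.1 kcal/mol after, a move of 0.5 kcal/mol.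

Across 130 counted pairs of 95 reactions in this class, a single barrier moves by a median of 0.5 kcal/mol, the gap of a pair by a median of 0.3 kcal/mol, signs left aside; eight of ten gaps stay within 0.6 kcal/mol; counted over the 88 pairs whose gap is called in electronic energy: the same order in the zero-point-corrected energy in 72, the other order in none, too close to call in 16; this pair is among those counted.

For a further pair of this class, the gap in the zero-point-corrected energy is estimated as the gap in electronic energy, plus or minus 0.6 kcal/mol in eight cases of ten; the barriers themselves move somewhat further: 0.5 kcal/mol in the median against 0.3 kcal/mol, less than twice as far; these numbers are on the change of the kind of energy alone, not on how true the harmonic treatment is.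

Worked on this pair: a move of 0.5 kcal/mol, within the allowance of 0.6 kcal/mol; the pair's order holds: the cyanomethyl member has the lower barrier in electronic energy and in the zero-point-corrected energy.

How often such an estimate holds was counted on some computed cases of the class; for further cases it may hold less often.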